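The forecaster thought of an acyl shift on seeing the structures. I start from `N[C:4](N[N:3](N)[CH:9]=O)=[O:5]` and want `N[C:4]1([O:5][CH:9]=O)N[N:3]1N`. I read the bonds off the drawing. The formyl carbon C9 sits on N3. The N3-C9 bond breaks. The C9-O5 bond forms. The N3-C4 bond forms as well, and that closes a three-membered ring made of C4, N3 and the nitrogen between them. The C4-O5 bond drops to a single bond. I commit to that list and move on.

Now the forecast. The forecaster reasoned that nothing in the molecule helps the formyl group to leave. It reasoned that C4 must give up its carbonyl character while taking on a new bond to nitrogen. It thought that N3 must release C9 while binding into a small ring. The forecaster judged that the two amino groups could soften the loss of the carbonyl double bond only in part. Several bonds would reorganise at once in a small frame, so the barrier should be very high. The product was expected to lie above the reactant, so the transition state should be late. The forecaster pictured the new carbon-oxygen contact as already fairly short at that point. The departing nitrogen-carbon bond should be noticeably stretched, and the forecaster pictured the small ring as largely closed.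

I turn to the saddle point. The reacting atoms N3, C4, O5 and C9 form a ring of four atoms there. I take the geometry bond by bond. The optimised structure has C9-O5 at 1.72 Å at the transition state. On this forming contact, the forecast of 1.80 Å for C9-O5 was 0.08 Å too long, which counts as a hit. Next I look at the bond that the formyl group gives up, and the calculation finds N3-C9 at 1.70 Å. The forecast of 1.80 Å for N3-C9 was 0.10 Å too long, which counts as a hit. The ring-closing contact is left, and I find N3-C4 at 1.54 Å.

Lengths are one measure. I want to know how far each bond has come. A convention is needed: by bond order is meant the Wiberg bond order in the IAO basis, by charge the IAO charge, at B3LYP-D3(BJ)/def2-SVP. For the ring closure, N3-C4 stands at 71% of its change in bond order at the transition state. For the new bond to oxygen, C9-O5 stands at 48% of its change in bond order. For the departing bond, N3-C9 stands at 50% of its change in bond order. Over the set, the three forming and breaking bonds have made 56% of their change in bond order on average. Where does that place the saddle point along the path? The blind forecast that the transition state would be late does not hold: the transition state is central.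

What moves in the imaginary mode? I see a single imaginary frequency of 329i cm-1, and of the stretching of the three forming and breaking bonds in the imaginary mode, C9-O5 makes up 56%.

Only the height is left. For the energies, the level is ωB97M-V/def2-TZVP//B3LYP-D3(BJ)/def2-SVP in the gas phase and the energies are given in electronic energy, unless something else is named; a barrier is counted from the minimum at the reactant end of the path. The end point comes with a reaction energy of 38.0 kcal/mol in electronic energy between the minima at the two ends of the path at ωB97M-V/def2-TZVP//B3LYP-D3(BJ)/def2-SVP in the gas phase. The climb comes out as a 67.5 kcal/mol barrier in electronic energy above the minimum at the reactant end of the path at ωB97M-V/def2-TZVP//B3LYP-D3(BJ)/def2-SVP in the gas phase. As to that height, the blind forecast of 55.0 kcal/mol for the barrier in electronic energy above the minimum at the reactant end of the path at ωB97M-V/def2-TZVP//B3LYP-D3(BJ)/def2-SVP in the gas phase was 12.5 kcal/mol too low.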